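Bonds to make, read off `C=C[C:9]#[N+:5][O-:2].CO[C:6]#[CH:4]>>C=C[c:9]1[n:5][o:2][c:6](OC)[cH:4]1`: C9-C4 forms and O2-C6 forms, and two separate molecules become one. No bond is drawn as breaking. The molecule that brings C9 is a nitrile oxide: C9 is triply bonded to N5, N5 carries the formal positive charge, and O2, singly bonded to N5, carries the formal negative charge. C9 also carries a vinyl group. The other molecule is methoxyacetylene, a terminal alkyne: C4 and C6 share the triple bond, C4 bears a hydrogen, and C6 bears a methoxy group through its oxygen. The product is a neutral ring of five atoms, closed by the two new bonds, with no formal charges remaining on N5 or O2. In that ring, C9-N5 and C4-C6 are drawn as double bonds where the reactants have triple bonds.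

The numbers of 42 reactions of our own computing, each, as drawn, a 1,3-dipolar cycloaddition of a nitrile oxide to an alkyne, stand together on a card (a summary in numbers, counted over reactions of one class) of this reaction's class; without exception they pair a nitrile oxide with a terminal alkyne; for each the path counted is the one that bonds the substituted carbon of the alkyne to the oxygen end of the dipole. All energies here are electronic, at ωB97M-V/def2-TZVP//B3LYP-D3(BJ)/def2-SVP in the gas phase, and a barrier is measured from the separated molecules. The card's barriers have a median of 11.2 kcal/mol; eight of ten lie between 8.6 kcal/mol and 14.7 kcal/mol. The card checks itself: one member is left out and estimated by the median of the rest, and so each in turn; the mean miss is 2.3 kcal/mol, and for 50% of the members the estimate comes within two kcal/mol. Without this reaction in the count the card's median, its estimate, is 11.1 kcal/mol. This reaction's calculated barrier is 14.2 kcal/mol. The range of eight in ten of the card's barriers has this one inside it. Estimate and calculation lie 3.1 kcal/mol apart, the estimate too low; on the mean the card errs by 2.3 kcal/mol, so this miss is the larger. At the saddle point, in eight of ten of the card's reactions C9-C4 measures between 2.10 Å and 2.21 Å; the card's estimate is 2.16 Å, the calculated length 2.17 Å; in eight of ten of the card's reactions O2-C6 measures between 2.39 Å and 3.02 Å; the card's estimate is 2.68 Å, the calculated length 2.70 Å.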